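Question: the reaction `CC(C)(C)[N:2]=[N+:3]=[N-:7].C/[CH:9]=[CH:1]/C>>CC(C)(C)[N:2]1[N:3]=[N:7][C@@H:1](C)[C@@H:9]1C` is changed into `CC(C)(C)[N:2]=[N+:3]=[N-:7].C/[CH:9]=[CH:1]/[N+](=O)[O-]>>CC(C)(C)[N:2]1[N:3]=[N:7][C@H:1]([N+](=O)[O-])[C@H:9]1C`; what does this one substitution do to the barrier, and what differs at the transition state?

Answer: two bonds have to be made, N2-C9 and N7-C1. In the same step, N2-N3 drops to a single bond and C9-C1 drops to a single bond. The product holds a ring of five atoms. N2 carries the tert-butyl group in both reactions, and N7 is the end nitrogen, bonded only to N3 in the reactant. C9 carries a methyl group in both reactions. C1 carries the group that varies: methyl in one member, nitro in the other. The change therefore sits directly on an atom that takes on a new bond, and C9, the other carbon that takes on a new bond, is its neighbour.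

How high is the barrier in each member? Which new bond differs at the transition state, N7-C1 on the changed carbon, N2-C9 on its neighbour, or both? What charge sits on the two nitrogens that bond to carbon, and where does the step end?

Now for the energies: energies are given in electronic energy at ωB97M-V/def2-TZVP//B3LYP-D3(BJ)/def2-SVP in the gas phase and a barrier is counted from the separated molecules, unless something else is named. For this pair, the calculation finds that going from the methyl member to the nitro member lowers the barrier in electronic energy above the separated molecules at ωB97M-V/def2-TZVP//B3LYP-D3(BJ)/def2-SVP in the gas phase by 6.9 kcal/mol, from 22.0 kcal/mol to 15.1 kcal/mol.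

For the two transition states, charges are IAO charges and bond orders are Wiberg bond orders in the IAO basis, at B3LYP-D3(BJ)/def2-SVP. In the calculation, the transition state is early in both members. The group stands on C1. The bond to look at next is N7-C1, the link from that carbon to the end nitrogen: N7-C1 at the transition state of the methyl member, 2.09 Å, is shorter than that bond at the transition state of the nitro member, 2.19 Å. Then comes N2-C9, the new bond on the neighbouring carbon: N2-C9 at the transition state of the nitro member, 2.03 Å, is shorter than that bond at the transition state of the methyl member, 2.18 Å. Inside one member the two new bonds can also be set against each other. N7-C1 at the transition state of the methyl member, 2.09 Å, is shorter than N2-C9, 2.18 Å, and N7-C1 at the transition state of the nitro member, 2.19 Å, is longer than N2-C9, 2.03 Å.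

The two nitrogens that bond to carbon come next. The charge on N2 at the transition state of the nitro member, -0.19 e, is more positive than that at the transition state of the methyl member, -0.23 e, and the charge on N7 at the transition state of the nitro member, -0.14 e, is more positive than that at the transition state of the methyl member, -0.20 e. On the two carbons that receive them, the two members are about the same in the charge on C9 and the charge on C1, all at the transition state.

Computed for the finished ring, the reaction energy in electronic energy between the separate, relaxed molecules of the two sides at ωB97M-V/def2-TZVP//B3LYP-D3(BJ)/def2-SVP in the gas phase for the methyl member, -29.5 kcal/mol, is lower than that for the nitro member, -27.5 kcal/mol. A second computed pair of barriers stands beside the ones above: the barrier in electronic energy above the separated molecules at B3LYP-D3(BJ)/def2-SVP in the gas phase for the methyl member, 15.7 kcal/mol, is higher than that for the nitro member, 9.9 kcal/mol.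

Does the N7-C1 distance at the transition state go along with the barrier in this pair?

In this pair the lower barrier in electronic energy above the separated molecules at ωB97M-V/def2-TZVP//B3LYP-D3(BJ)/def2-SVP in the gas phase goes with the longer N7-C1 distance at the transition state.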